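Read the reactant `C[N:3](O[C:1](O)=[O:4])[C:6]#N` as it is drawn. N3 carries three things: a methyl group, the cyano group through C6, and an oxygen that bridges to C1. C1 is a carbonate-type carbon, holding that bridging oxygen, a hydroxyl group and the doubly bonded O4. In the product `C[N:3]1O[C:1]1(O)[O:4][C:6]#N` the nitrogen sits in a three-membered ring with the bridging oxygen and C1, and the cyano group hangs from O4.

Setting the two drawings side by side gives the list of changes. N3-C1 forms, and that closes the small ring. C6-O4 forms, while N3-C6 breaks, so the cyano group changes its partner from nitrogen to oxygen. C1-O4 drops to a single bond. The four reacting atoms N3, C1, O4 and C6 make up a ring of four at the saddle point.

What would one expect from the drawings alone? The forecaster reasoned that the nitrogen would have to shed its cyano group before it could become nucleophilic enough to attack C1. It reasoned also that the cost of the small ring would be paid only at the very end of closure. The forecaster therefore expected N3-C6 to be clearly stretched at the saddle point and N3-C1 to be still long, with the breaking bond the more advanced of the two. On the height of the barrier, the forecaster thought that nothing in the molecule would help: the cyano group should be a poor group to shift between heteroatoms, and the product ring should be costly, so the barrier was expected to be high.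

Now the geometry of the saddle point. The calculation gives N3-C1 at 1.47 Å and C6-O4 at 1.58 Å and N3-C6 at 1.60 Å at the transition state. On the ring-closing bond: the forecast of 1.95 Å for N3-C1 was 0.48 Å too long. On the bond to the cyano carbon: the forecast of 1.85 Å for N3-C6 was 0.25 Å too long.

Distances say how close the atoms are; how much bonding there is needs a second measure. Here bond orders are Wiberg bond orders in the IAO basis and charges are IAO charges, at B3LYP-D3(BJ)/def2-SVP on the data set's geometries. The calculation finds an N3-C1 bond order of 0.76 at the transition state, beside an N3-C6 bond order of 0.68 and a C6-O4 bond order of 0.66. On how far each has come: N3-C1 stands at 78% of its change in bond order, and N3-C6 stands at 43% of its change in bond order. For the new bond to oxygen, C6-O4 stands at 58% of its change in bond order. On the two bonds at nitrogen: the blind forecast that N3-C6 would be further along than N3-C1 at the transition state does not hold: at the transition state, N3-C1 is further along than N3-C6. The former carbonyl bond shows a C1-O4 bond order of 1.08 at the transition state. On the whole, the three forming and breaking bonds have made 60% of their change in bond order on average, and this is a late transition state.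

What remains is the cost. For what comes next, energies are given in electronic energy at B3LYP-D3/TZVP in the gas phase, unless something else is named, and a barrier is counted from the reactant as the data set optimised it on its own. The RGD1 data set reports no path followed from this saddle point at a DFT level; it assigned the saddle point to this reaction with a trained classifier; the energies, at B3LYP-D3/TZVP, are the set's own, and the bond orders and charges are ours, at B3LYP-D3(BJ)/def2-SVP on the set's geometries. For the forward direction the calculation gives a barrier of 83.1 kcal/mol in electronic energy at B3LYP-D3/TZVP in the gas phase (above the reactant as the data set optimised it on its own). On that number: the blind forecast of 48.0 kcal/mol for the barrier in electronic energy at B3LYP-D3/TZVP in the gas phase (above the reactant as the data set optimised it on its own) was 35.1 kcal/mol too low. Comparing the two sides, the calculation gives a reaction energy in electronic energy at B3LYP-D3/TZVP in the gas phase (between the molecules of the two sides, each as the data set optimised it on its own) that comes to 39.7 kcal/mol. For the way back from the three-membered ring it gives a reverse barrier in electronic energy at B3LYP-D3/TZVP in the gas phase (above the product as the data set optimised it on its own) that comes to 43.4 kcal/mol.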